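The bonds to make and break in `Fc1cccc([C@@H:7]2[CH:2]=[CH:8][O:5]2)c1>>Fc1cccc(/[CH:7]=[CH:2]\[CH:8]=[O:5])c1`: O5-C7 breaks, and O5-C8, C2-C7 and C8-C2 each change order between atoms that stay joined. The step drawn here, read from left to right, is a four-electron ring opening of a 2H-oxete.

The reactant `Fc1cccc([C@@H:7]2[CH:2]=[CH:8][O:5]2)c1` has one four-membered ring, made of O5, C7, C2 and C8. Going round it: O5 is singly bonded to both C7 and C8, C8 is double-bonded to C2, and C2 is singly bonded to C7. So the oxygen sits directly on one end of the ring's only double bond, and C7 is the one saturated ring carbon. C7 carries one hydrogen and the aryl group, a phenyl ring with fluorine meta to the point of attachment. It is also the reactant's one stereocentre, with its configuration drawn. C2 and C8 each carry a single hydrogen and nothing else beyond the ring bonds. The fluorine and the aromatic ring carry no labels, and no bond of theirs changes. Hydrogens stay put too: C2, C7 and C8 each have one on both sides, so no hydrogen moves.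

The product `[O:5]=[CH:8]/[CH:2]=[CH:7]\c1cccc(F)c1` is an open chain, with C7, C2, C8 and O5 in a row. New in it: O5-C8 rises to a double bond, which makes C8 an aldehyde carbon still bearing its hydrogen; C8-C2 drops to a single bond; C2-C7 rises to a double bond, with C7 now an alkene carbon holding the aryl group and its hydrogen. As drawn, the aryl group and C8 stand cis across C2-C7, and the stereocentre at C7 is gone.

Geometries from B3LYP-D3(BJ)/def2-SVP; on them electronic energies in the gas phase, barriers from the reactant at its lowest located minimum. -3.0 kcal/mol: by so much this step's barrier moves from M06-2X/def2-TZVP, 32.5 kcal/mol, to ωB97M-V/def2-TZVP, 29.5 kcal/mol. Its class, 206 steps computed alike, has a median of -2.7 kcal/mol for that change, with eight of ten from -3.1 kcal/mol to -2.3 kcal/mol: this step lies inside that span. Add the class's median to a barrier at M06-2X/def2-TZVP: in eight of ten or more of these steps the sum lay within 0.4 kcal/mol of the barrier at ωB97M-V/def2-TZVP; on a next step of the class allow for as much. For this step too the sum came within the allowance: 29.8 kcal/mol, 0.3 kcal/mol from its barrier at ωB97M-V/def2-TZVP.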